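`[CH:8]#[N+:5][NH-:4].c1ccc(C[C:1]#[CH:6])nc1`

The ring in which the bonds change has five atoms: N4, N5 and C8 of `[CH:8]#[N+:5][NH-:4]`, and C1 and C6 of `c1ccc(C[C:1]#[CH:6])nc1`. In the three-atom chain, C8 carries one hydrogen and a triple bond to N5, N5 carries a formal positive charge, and N4, joined to N5 by a single bond, carries one hydrogen and a formal negative charge. In the other molecule, a triple bond joins C1 and C6 at the end of the carbon chain. C6 is the terminal carbon and carries one hydrogen. C1 carries a methylene group, and that methylene is attached to a pyridine ring at the carbon next to the ring nitrogen. Two bonds form as the molecules meet: C8 joins C6, and N4 joins C1. C8-N5 drops to a double bond, and C6-C1 drops to a double bond. The product `c1ccc(C[c:1]2[nH:4][n:5][cH:8][cH:6]2)nc1` has a new ring of five atoms, in which N4 bears a hydrogen and C1 the methylene group, and the formal charges on N4 and N5 are gone. Of this reaction's class 30 reactions are computed by us and summarised on a card (the numbers of one class's reactions, counted together); each is, as drawn, a 1,3-dipolar cycloaddition of a nitrile imine to an alkyne; these reactions all pair a nitrile imine with a terminal alkyne; for each the path counted is the one that bonds the substituted carbon of the alkyne to the nitrogen end of the dipole. The level is ωB97M-V/def2-TZVP//B3LYP-D3(BJ)/def2-SVP in the gas phase, the energies are electronic, and a barrier counts from the separated molecules. On the card the middle eight tenths of the barriers run from 1.4 kcal/mol to 8.8 kcal/mol, around a median of 6.0 kcal/mol. Estimating each member by the median of all the others gives a mean absolute error of 2.5 kcal/mol, and 47% of the members come out within two kcal/mol. Without this reaction in the count the card's median, its estimate, is 6.0 kcal/mol. Calculated, this reaction's barrier is 8.9 kcal/mol. The range of eight in ten of the card's barriers has this one at its upper edge, within 0.1 kcal/mol of that end. At 2.9 kcal/mol too low, the estimate's miss is about as large as the card's mean error of 2.5 kcal/mol. At the saddle point, for C8-C6 eight of ten of the card's reactions have 2.24 Å to 2.35 Å, the card estimates 2.29 Å, and the calculation gives 2.36 Å; for N4-C1 eight of ten of the card's reactions have 2.45 Å to 2.70 Å, the card estimates 2.62 Å, and the calculation gives 2.33 Å.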